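Student: In `C/C(O)=C(C)\N=[CH:5]\[NH2:6]>>C/C(O)=C(/C)N=[C:5]=[NH:6].[H][H]`, how high is the barrier, and how far does that figure depend on the kind of calculation behind it?

Tutor: H6-H5 has to form, and C5-H5 and N6-H6 have to break. A class means here the same pattern of bonds that form, break or change their order, between the same elements; its members are steps of two public data sets, computed anew. Now look at the reactant. It is a neutral formamidine with no formal charges as drawn, and it carries an enol group on one of its nitrogens. C5 is the carbon between the two nitrogens and bears one hydrogen, H5. Its two nitrogen neighbours differ as drawn: N6 is joined to C5 by a single bond, and an unlabelled nitrogen is joined to C5 by a double bond. N6 is an amino nitrogen and carries two hydrogens, H6 and an unnamed hydrogen. The unlabelled nitrogen is bonded to one carbon of a carbon-carbon double bond. That carbon also bears a methyl group, and the other carbon of the double bond bears a methyl group and a hydroxyl group. The two hydrogens that must meet, H5 and H6, start on C5 and N6, which are bonded to each other. At the saddle point the reacting atoms H5, C5, N6 and H6 form a ring of four atoms. The hydroxyl group, both methyl groups and the carbon-carbon double bond carry no labels and appear on both sides of the reaction. H5 and H6 leave as molecular hydrogen, and N6-C5 rises to a double bond. C5 now bears no hydrogen and has a double bond to each nitrogen, and N6 keeps one hydrogen: the organic product is a carbodiimide.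

On geometries from B3LYP-D3(BJ)/def2-SVP throughout: electronic energies in the gas phase, with barriers from the minimum at the reactant end of the path. This step's barrier is 88.2 kcal/mol at B3LYP/def2-SVP and 87.9 kcal/mol at B3LYP-D3(BJ)/def2-SVP: it moves by -0.3 kcal/mol. Of its class 52 steps are computed alike: for them that move has a median of -0.4 kcal/mol, and eight of ten lie between -0.8 kcal/mol and -0.1 kcal/mol: this step lies inside that span. Between B3LYP/def2-SVP and B3LYP-D3(BJ)/def2-SVP the class's median move is small, -0.4 kcal/mol: on a next step of this class computed alike it is the allowance that counts: 0.4 kcal/mol around the barrier at B3LYP/def2-SVP with the median added, as in eight of ten or more of these steps. On this step itself 88.2 kcal/mol with the median added gives 87.8 kcal/mol, 0.1 kcal/mol from the 87.9 kcal/mol at B3LYP-D3(BJ)/def2-SVP: within that allowance; without the median added the miss is 0.3 kcal/mol; this step is itself among the 52 steps counted. B3LYP-D3(BJ)/def2-SVP puts this step's barrier too low: on the same geometries ωB97M-V/def2-TZVP gives 95.7 kcal/mol.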